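Two paths leave one starting structure, `CC(=O)O[C:6]1=[CH:7][C:3](=O)[C@H:1]1C`, and they differ in the alkene they make. The reactant holds a four-membered ring. Read around it, the ring runs C1, C3, C7, C6 and back to C1. C1 bears the methyl group and a hydrogen. C3 carries the ketone oxygen. C7 bears a hydrogen and is double-bonded to C6, and C6 holds the acetate group through its oxygen.

The Z-alkene path is drawn as `CC(=O)O[C:6]1=[CH:7][C:3](=O)[C@H:1]1C>>CC(=O)O/[C:6]([CH:7]=[C:3]=O)=[CH:1]\C`. The E-alkene path is drawn as `CC(=O)O[C:6]1=[CH:7][C:3](=O)[C@H:1]1C>>CC(=O)O/[C:6]([CH:7]=[C:3]=O)=[CH:1]/C`.

Which bonds change on each? The two drawings give one answer. C3-C1 breaks, and the ring is gone. C6-C1 rises to a double bond. C7-C6 drops to a single bond. C3-C7 rises to a double bond. C3 keeps its oxygen and ends doubly bonded to two neighbours, C7 on one side and that oxygen on the other. The open chain therefore carries two features in a row: the new alkene at its methyl end and this cumulated unit at the other.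

Where the bonds are alike, the paths go by the name of the alkene. The two drawn products differ at C6-C1 alone. In the Z-alkene, the methyl group on C1 and the acetate oxygen on C6 stand on the same side of the double bond as drawn. In the E-alkene, they stand on opposite sides.

Four questions are open. How far has the ring opening come at each saddle point? How high does each saddle point stand above the shared reactant? What separates the two products in energy? And do the two atoms of the breaking bond carry different charges at the two saddle points?

Take the progress of the ring opening. Two terms need fixing here: bond orders are Wiberg bond orders in the IAO basis and charges are IAO charges, at B3LYP-D3(BJ)/def2-SVP. On the position of the saddle points along the way from ring to open chain, the transition state is central in both paths.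

Next come the heights of the two saddle points. Unless something else is named, an energy here is an electronic energy at ωB97M-V/def2-TZVP on geometries from B3LYP-D3(BJ)/def2-SVP in the gas phase and a barrier is counted from the reactant at its lowest located minimum. Both paths start from the one reactant, and from the E-alkene path to the Z-alkene path the barrier in electronic energy above the reactant at its lowest located minimum at ωB97M-V/def2-TZVP//B3LYP-D3(BJ)/def2-SVP in the gas phase goes down by 3.3 kcal/mol, from 29.9 kcal/mol to 26.6 kcal/mol. As for the two rival routes, the Z-alkene path is favoured over the E-alkene path, of the paths computed.

What of the far end of each path, the two alkenes themselves? Each is an open chain with the same connectivity, and the comparison runs from the shared reactant to each of them. On that comparison, the reaction energy in electronic energy between the reactant and the product, each at its lowest located minimum at ωB97M-V/def2-TZVP//B3LYP-D3(BJ)/def2-SVP in the gas phase on the E-alkene path, 2.1 kcal/mol, and that on the Z-alkene path, 3.0 kcal/mol, are about the same.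

Now the atoms that part company as the ring opens, C3 and C1. Does the charge on either one set the two saddle points apart? The two paths are about the same in the charge on C3 and the charge on C1, all at the transition state.

A last look at the two saddle points: the barrier in electronic energy above the reactant at its lowest located minimum at B3LYP-D3(BJ)/def2-SVP in the gas phase on the E-alkene path, 26.5 kcal/mol, is higher than that on the Z-alkene path, 23.0 kcal/mol.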